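The question: for the step `CO[C@H:8]1[C:6](=O)[CH:3]=[C:5]1Br>>CO/[CH:8]=[C:5](\Br)[CH:3]=[C:6]=O`, how high is the barrier, how long is the breaking bond at the saddle point, and where on the path does that saddle point lie?

The forecaster thought that the methoxy group on C8 would be the decisive substituent. The step drawn here, read from left to right, is an electrocyclic ring opening of a cyclobutenone to a vinylketene. As drawn, the reactant holds a four-membered ring made of C3, C5, C6 and C8. C6 carries the carbonyl oxygen, C5 carries the bromine, and C8 carries the methoxy group and one hydrogen. Reading across the arrow, C6-C8 breaks and C3-C5 drops to a single bond. C5-C8 rises to a double bond, and C6-C3 rises to a double bond, which leaves C6 as the middle carbon of the ketene unit.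

The forecaster reasoned that a strong donor on the breaking carbon would rotate outward during the opening. It argued that the lone pair of the methoxy oxygen would overlap with the antibonding orbital of the breaking bond. That overlap was expected to stabilise the transition state and to bring the barrier below that of a cyclobutenone without the substituent. The bromine on C5 was expected to exert a mild inductive effect and to change the barrier by a small amount. The forecaster reasoned that forming the ketene would make this ring open more readily than a plain cyclobutene. The forecaster inferred one figure for the barrier from these effects.

The same reasoning reached the geometry of the saddle point. The forecaster expected the breaking bond to be strongly stretched at that point, though still some way from fully broken. It assumed that the conrotatory motion would have to advance a good distance before the new pi bonds would develop. From that geometry the forecaster inferred a central transition state, roughly midway between reactant and product.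

Now to the calculation, beginning with the energies. Here energies are given in electronic energy at ωB97M-V/def2-TZVP//B3LYP-D3(BJ)/def2-SVP in the gas phase, unless something else is named, and a barrier is counted from the reactant at its lowest located minimum. Between the two sides of the step lies a reaction energy of -1.9 kcal/mol in electronic energy between the separate, relaxed molecules of the two sides at ωB97M-V/def2-TZVP//B3LYP-D3(BJ)/def2-SVP in the gas phase. The height of the climb is the next question. Keeping the structures of the saddle point and of the minima on both sides as B3LYP-D3(BJ)/def2-SVP gave them, the barrier in electronic energy above the reactant at its lowest located minimum in the gas phase is 19.1 kcal/mol at B3LYP-D3(BJ)/def2-SVP, 22.5 kcal/mol at M06-2X/def2-TZVP, 24.4 kcal/mol at ωB97X-D/def2-SVP, 23.1 kcal/mol at ωB97X-D/def2-TZVP and 23.4 kcal/mol at ωB97M-V/def2-TZVP. The blind forecast of 24.0 kcal/mol for the barrier in electronic energy above the reactant at its lowest located minimum at ωB97M-V/def2-TZVP//B3LYP-D3(BJ)/def2-SVP in the gas phase was 0.6 kcal/mol too high, which counts as a hit.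

The surroundings come next. Going from the gas phase to the SMD (solvation model based on density) continuum model of acetonitrile at B3LYP-D3(BJ)/def2-SVP, in electronic energy, moves the barrier, counted from the reactant at its lowest located minimum, by 0.7 kcal/mol, which counts as about the same. Going from the gas phase to the SMD (solvation model based on density) continuum model of toluene at B3LYP-D3(BJ)/def2-SVP, in electronic energy, moves the barrier, counted from the reactant at its lowest located minimum, by 0.7 kcal/mol, which counts as about the same. As for the course of the step, the path runs in one stage.

The remaining questions concern the bonds and atoms themselves. Throughout, by bond order is meant the Wiberg bond order in the IAO basis, by charge the IAO charge, at B3LYP-D3(BJ)/def2-SVP. The breaking bond comes up for inspection now, and the optimised structures have a C6-C8 distance of 1.58 Å at the reactant end of the path and a C6-C8 distance of 2.09 Å at the transition state. The forecast of 2.10 Å for C6-C8 was 0.01 Å too long, which counts as a hit.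

The two atoms of that bond can be followed along the path as well. One of them is C6 with a charge of 0.36 e at the reactant end of the path, and the saddle point has C6 with a charge of 0.36 e at the transition state. The other is C8 with a charge of 0.05 e at the reactant end of the path, and the saddle point has C8 with a charge of -0.01 e at the transition state.

The last question is where the saddle point lies between the two structures, and the bond orders speak to it. The computed saddle point has C6-C8 with a bond order of 0.40 and C6-C3 with a bond order of 1.31. Beside these stand C5-C8 with a bond order of 1.26 and C3-C5 with a bond order of 1.41. C6-C8 has covered 57% of the way to its product bond order. The blind forecast that the transition state would be central holds: the transition state is central.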